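We have two bonds to break in `O=[C:5]1[CH2:8][CH:9]=[CH:3][C@@H:4](c2cccc(F)c2)[O:6]1>>O=[C:5]=[O:6].Fc1cccc(/[CH:4]=[CH:3]\[CH:9]=[CH2:8])c1`: C8-C5 and C4-O6. As drawn, from left to right, this step is a retro-hetero-Diels-Alder loss of carbon dioxide from a 3,6-dihydro-2-pyranone to a diene. Let us walk round the drawing slowly. The reactant is a six-membered ring with one oxygen in it. C5 is the carbonyl carbon, bonded to O6 in the ring and to the methylene carbon C8. C4 is the other neighbour of O6, and it carries the fluorinated phenyl ring and one hydrogen. Between C8 and C4 lies the ring double bond, C9-C3. Reading the drawing from left to right, O6-C5 rises to a double bond, and C5 leaves with its two oxygens as carbon dioxide. C8-C9 and C3-C4 each rise to a double bond, and C9-C3 drops to a single bond. The phenyl ring ends up on one end of the diene.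

That leaves several questions on the board. Do the two bonds break in one passage, or does an intermediate stand between them? Which of them moves ahead? Where does the transition state lie, how high is it, and where does the step end?

The path has a single stage. How stretched are the two bonds? We start from C8-C5 at 1.52 Å at the reactant end of the path and C4-O6 at 1.45 Å. The optimised transition state has lengths of 1.78 Å for C8-C5 and 2.25 Å for C4-O6 at the transition state, and it carries a single imaginary frequency of 532i cm-1.

To put both bonds on one scale, we turn to bond orders: charges are IAO charges and bond orders are Wiberg bond orders in the IAO basis, at B3LYP-D3(BJ)/def2-SVP. The bond order of C8-C5 at the transition state, 0.60, is larger than that of C4-O6, 0.23. As a share of the whole change, C4-O6 has covered 75% of the way to its product bond order at the transition state, and C8-C5 has covered 37% of the way to its product bond order. Along the path C4-O6 changes before C8-C5. Where, then, does the structure lie between the two ends? On average the two breaking bonds stand at 56% of their change in bond order at the transition state, and the saddle point is central.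

As C4-O6 stretches, which end takes up electrons? We compare O6 with a charge of -0.34 e at the reactant end of the path with O6 with a charge of -0.45 e at the transition state. Its partner across the bond is C4 with a charge of 0.08 e at the reactant end of the path, beside C4 with a charge of 0.04 e at the transition state.

And the motion across the transition state? C8-C5 makes up 70% of the stretching of the two breaking bonds in the imaginary mode, and C4-O6 makes up 30% of the stretching of the two breaking bonds in the imaginary mode.

Now for the height. Unless something else is named, barriers are counted from the minimum at the reactant end of the path and given in free energy (low modes after Grimme, 1 atm), in the gas phase, at ωB97M-V/def2-TZVP//B3LYP-D3(BJ)/def2-SVP. The calculation gives a barrier of 43.8 kcal/mol above the minimum at the reactant end of the path, in free energy (low modes after Grimme, 1 atm) at ωB97M-V/def2-TZVP//B3LYP-D3(BJ)/def2-SVP in the gas phase. Where does the step end? It closes with a -3.4 kcal/mol reaction energy between the minima at the two ends of the path, in free energy (low modes after Grimme, 1 atm) at ωB97M-V/def2-TZVP//B3LYP-D3(BJ)/def2-SVP in the gas phase.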